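Exam question: follow the step drawn below along its path, from the structures to the energies, and state where its transition state lies and how high its barrier stands.

At the reactant end of the path stands the open-chain molecule on the left of `C[C:9](=[CH2:7])[C:1](c1ccc(Cl)cc1)=[N+:4]=[N-:2]>>C[C:9]1=[C:1](c2ccc(Cl)cc2)[N:4]=[N:2][CH2:7]1`. In that molecule C9 carries a methyl group and is joined by a double bond to the terminal methylene carbon C7 and by a single bond to C1. C1 carries the para-chlorophenyl ring and, on its other side, the two nitrogen atoms N4 and N2 in a row, with N2 at the open end of the chain. C7 and N2 are the two ends of a chain of five atoms: C7, C9, C1, N4, N2.

The drawn product on the right holds a five-membered ring, two of its atoms being nitrogen, and the chlorophenyl ring stands outside it as a substituent. In that ring C7 sits between C9 and N2, and C1 sits between C9 and N4. The step drawn here, read from left to right, is a 1,5-electrocyclisation of a vinyldiazo compound to a 3H-pyrazole.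

One bond forms in the drawing, C7-N2, and it closes the ring. C9-C1 rises to a double bond, and C7-C9 and C1-N4 each drop to a single bond. The methyl group on C9 and the chlorophenyl ring on C1 keep their places in both structures.

The drawn structures leave two things open: the energy of this change and the place of its transition state on the path. What follows is electronic energy at B3LYP-D3(BJ)/def2-SVP in the gas phase, with each barrier counted from the minimum at the reactant end of the path, wherever nothing else is named. The charges are IAO charges and the bond orders are of Wiberg's kind, in the IAO basis.

The atoms to watch are C7 and N2: at 3% of the stretch of the path in which the bonds change, the electronic energy at B3LYP-D3(BJ)/def2-SVP in the gas phase is 11.7 kcal/mol above the minimum at the reactant end of the path, with C7-N2 at 2.63 Å (bond order 0.10).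

Where does the transition state lie? The transition state comes at 43% of the stretch of the path in which the bonds change.

How far has C7-N2 come at that point, and is the transition state early or late? Early or late is judged here by the bond order: the forming bond has come 38% of its way at the transition state (early under 40%, late over 60%), which makes it early; the place on the way, in per cent of the stretch, is a second measure.

At what point of the stretch has C7-N2 reached the midpoint of its change? C7-N2 has made half of its change by 51% of the stretch of the path in which the bonds change. The path has a single stage.

How high is the barrier of the step? The calculation gives a barrier of 22.5 kcal/mol above the minimum at the reactant end of the path, in electronic energy at B3LYP-D3(BJ)/def2-SVP in the gas phase. Beside it stands a barrier of 23.7 kcal/mol above the minimum at the reactant end of the path, in electronic energy at ωB97M-V/def2-TZVP//B3LYP-D3(BJ)/def2-SVP in the gas phase.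

What do C7 and N2 show at the transition state? At 43% of the stretch of the path in which the bonds change, the electronic energy at B3LYP-D3(BJ)/def2-SVP in the gas phase is 22.5 kcal/mol above the minimum at the reactant end of the path, with C7-N2 at 2.21 Å (bond order 0.41).

The path goes on beyond the point at 43% of that stretch: the energy there is still 34.7 kcal/mol above the minimum at the product end of the path. The step has a reaction energy that comes to -12.2 kcal/mol between the minima at the two ends of the path, in electronic energy at B3LYP-D3(BJ)/def2-SVP in the gas phase.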